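The bonds to be made and broken are read by their atom labels from this drawing: `N#CC[C:8]1=[CH:5][CH2:3][S:6](=O)(=O)[C@@H:1]1c1ccccc1>>N#CC/[C:8]([CH:5]=[CH2:3])=[CH:1]/c1ccccc1.O=[S:6]=O`. The step drawn here, read from left to right, is a cheletropic loss of sulfur dioxide from a 3-sulfolene to a diene.

C3-S6 and C1-S6 are the two bonds that break, and both end at S6. No two atoms that stand apart on the left are joined on the right, so no new connection between separate atoms has to be made. What is new on the right are two double bonds: C3-C5 rises to a double bond and C8-C1 rises to a double bond, while C5-C8 drops to a single bond.

The left side is one molecule, a five-membered ring of one sulfur and four carbons with one carbon-carbon double bond in it. S6 carries two oxygens, each doubly bonded. C1 bears a phenyl group and one hydrogen, and it is the one stereocentre in the drawing. C3 is a methylene carbon, C5 bears one hydrogen, and C8 bears a cyanomethyl group, its cyano group one methylene away from C8.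

The right side is two molecules. One is sulfur dioxide, made of S6 and its two oxygens. The other is an open-chain diene whose four diene carbons run C3, C5, C8, C1, with C3 as the methylene end and C1 as the end with the phenyl group. On the C8-C1 double bond, the phenyl group and the cyanomethyl group are drawn trans, and the stereocentre at C1 is gone.

In this class one molecule becomes two; a reaction energy here is the product side's energy less the reactant side's, taken between the separate, relaxed molecules of the two sides; a single level serves throughout, B3LYP-D3(BJ)/def2-SVP in the gas phase, for geometries and harmonic frequencies too; free energies are for ideal gases at 298.15 K, each species at 1 atm. This step's reaction energy is 9.0 kcal/mol in electronic energy and -7.2 kcal/mol in free energy: a correction of -16.2 kcal/mol. -14.0 kcal/mol is the entropy term by itself: splitting one molecule into two trades vibration for translation and rotation; the rest of the correction, -2.2 kcal/mol, is zero-point energy and thermal enthalpy. Over all 8,144 computed steps in which one molecule becomes two, whatever their class, none larger than 24 non-hydrogen atoms, the corrections centre on a median of -15.1 kcal/mol, with four in five between -17.1 kcal/mol and -13.3 kcal/mol; without a class to go by, the estimate is the electronic reaction energy less 15.1 kcal/mol, give or take 2.0 kcal/mol. That margin comes from the steps counted, most of which lose a small molecule, and does not hold for every class: many steps that split a molecule take off about 18 kcal/mol. Within the class, over 493 counted steps, the correction has its median at -16.5 kcal/mol; -17.4 kcal/mol to -15.9 kcal/mol holds four of five; this step's own correction lies inside that range. The reaction energy in free energy of a further step of this class is estimated by its electronic reaction energy less 16.5 kcal/mol, the margin being 0.9 kcal/mol, that range's farthest reach from its median; it is the correction's spread that the margin measures: how accurate the reaction energy is at this level is another matter. Here the rule by the count of molecules yields -6.1 kcal/mol and the calculation -7.2 kcal/mol: a gap of 1.1 kcal/mol, inside that rule's margin of 2.0 kcal/mol. By the class's median, 9.0 kcal/mol less 16.5 kcal/mol, the estimate for this step is -7.5 kcal/mol: a gap of 0.3 kcal/mol to the computed -7.2 kcal/mol, inside the class's margin of 0.9 kcal/mol; here the class's rule comes nearer. With the geometries unchanged, a better level, ωB97M-V/def2-TZVP, gives this step an electronic reaction energy of +17.7 kcal/mol.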